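The reactant `NC(=O)C(N)=O` carries two amide groups joined carbon to carbon. With labels it reads `N[C:3](=[O:5])[C:2](=O)[NH2:6]`. C3 bears the carbonyl oxygen O5 and an amino group. Its neighbour C2 bears a carbonyl oxygen of its own and the nitrogen N6, and H6 is one of the hydrogens on N6. In the product `N[C+:3]([OH:5])[C:2](=O)[NH-:6]` that hydrogen stands on O5. As drawn, the step is a proton transfer within one molecule: N6-H6 breaks and O5-H6 forms. C3-O5, a double bond in the reactant, drops to a single bond. The product is drawn with a positive formal charge on C3 and a negative one on N6, while the reactant is drawn with no formal charges at all.

The saddle point and the minima on both sides of it were optimised at B3LYP-D3(BJ)/def2-SVP; every other level enters as a single point on those geometries. How high is the barrier of this transfer, and by how much does the number differ when the level is changed? A convention comes before any energy: unless something else is named, an energy here is an electronic energy at B3LYP-D3(BJ)/def2-SVP in the gas phase, and a barrier is counted from the minimum at the reactant end of the path.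

The shifts are taken with the two levels of like name side by side. In the comparison with the level that has the same basis set, set against B3LYP-D3(BJ)/def2-SVP, B3LYP/def2-SVP//B3LYP-D3(BJ)/def2-SVP moves the barrier, counted from the minimum at the reactant end of the path, by 0.3 kcal/mol, which counts as about the same, both in electronic energy in the gas phase. For the remaining level, set against B3LYP-D3(BJ)/def2-SVP, ωB97M-V/def2-TZVP//B3LYP-D3(BJ)/def2-SVP lowers the barrier, counted from the minimum at the reactant end of the path, by 1.3 kcal/mol, both in electronic energy in the gas phase.

The barriers themselves come next. The geometry's own level yields a barrier of 58.9 kcal/mol in electronic energy above the minimum at the reactant end of the path at B3LYP-D3(BJ)/def2-SVP in the gas phase. The single points on the same structures give a barrier of 59.1 kcal/mol in electronic energy above the minimum at the reactant end of the path at B3LYP/def2-SVP//B3LYP-D3(BJ)/def2-SVP in the gas phase. The third value is a barrier of 57.6 kcal/mol in electronic energy above the minimum at the reactant end of the path at ωB97M-V/def2-TZVP//B3LYP-D3(BJ)/def2-SVP in the gas phase.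

What does the product cost against the reactant? The calculation finds a 55.1 kcal/mol reaction energy in electronic energy between the minima at the two ends of the path at B3LYP-D3(BJ)/def2-SVP in the gas phase. Then comes a 55.3 kcal/mol reaction energy in electronic energy between the minima at the two ends of the path at B3LYP/def2-SVP//B3LYP-D3(BJ)/def2-SVP in the gas phase. The list closes with a 52.5 kcal/mol reaction energy in electronic energy between the minima at the two ends of the path at ωB97M-V/def2-TZVP//B3LYP-D3(BJ)/def2-SVP in the gas phase.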